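The forecaster's first thought on seeing `C[c:11]1[n:4][n:1][cH:9][n:2][n:5]1.CO[C:3]#[C:7]C>>CO[C:3]1=[C:7](C)[C@@H:9]2[N:1]=[N:4][C@@:11]1(C)[N:5]=[N:2]2` was that the electron-poor ring should take up the alkyne through its two carbons C9 and C11. As drawn, from left to right, this step is a Diels-Alder reaction of an azine with an alkyne. Partner A is `C[c:11]1[n:4][n:1][cH:9][n:2][n:5]1`, which bears N1, N2, N4, N5, C9 and C11, and partner B is `C[C:7]#[C:3]OC`, which bears C3 and C7.

The drawing is easy to read. Partner A is a six-membered ring of four nitrogens and two carbons, where C11 carries a methyl group and C9 a hydrogen. On partner B, C3 carries the methoxy group and C7 a methyl group. C11-C3 and C9-C7 are the two bonds that form. C3-C7 drops to a double bond, and N4-N1 and N5-N2 each rise to a double bond in the drawn product.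

The forecaster reasoned that the methoxy oxygen would feed density into the triple bond and leave C7 as the nucleophilic end. The forecaster judged C9 the more electrophilic and accessible ring carbon because it carried only hydrogen. C7 should therefore go for C9, and C11-C3 should trail it because the electronic match there would be poorer. For the barrier, the forecaster argued that the methoxy group should make this alkyne a good partner. It reasoned that alkynes would still react less readily than alkenes and that the methyl group on C11 would dampen the ring slightly. The forecaster concluded that a strongly exothermic step should have an early transition state, with both new bonds still long and C9-C7 the shorter of the two.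

Now for the optimised geometry. The transition state has a C9-C7 distance of 2.01 Å at the transition state. The forecast of 2.15 Å for C9-C7 proved 0.14 Å too long, which counts as a hit. The second new bond stands at a C11-C3 distance of 2.45 Å. The forecast of 2.55 Å for C11-C3 proved 0.10 Å too long, which counts as a hit. For scale, the finished bicycle has a C9-C7 distance of 1.49 Å at the product end of the path and a C11-C3 distance of 1.50 Å.

Distances tell only part of the story, and bond orders come next. Bond orders are Wiberg bond orders in the IAO basis and charges are IAO charges, at B3LYP-D3(BJ)/def2-SVP. The two new bonds show a bond order of 0.42 for C9-C7 at the transition state and a bond order of 0.20 for C11-C3. The nitrogen pairs stand at a bond order of 1.56 for N4-N1 and a bond order of 1.59 for N5-N2, and the alkyne carbons at a bond order of 2.29 for C3-C7. C9-C7 has covered 41% of the way to its product bond order, and C11-C3 has covered 20% of the way to its product bond order. On average the two forming bonds stand at 30% of their change in bond order. As to the position of the transition state on the path, the blind forecast that the transition state would be early holds: the transition state is early. The path has a single stage, and along the path C9-C7 changes before C11-C3.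

That leaves the energies. Energies are given in electronic energy with zero-point energy at ωB97M-V/def2-TZVP//B3LYP-D3(BJ)/def2-SVP in the gas phase and a barrier is counted from the separated molecules, unless something else is named. Which pair of frontier orbitals lies closer? Partner B offers the HOMO of partner B at -6.2 eV at B3LYP-D3(BJ)/def2-SVP and partner A the LUMO of partner A at -3.0 eV at B3LYP-D3(BJ)/def2-SVP, giving a gap of 3.1 eV from the HOMO of partner B to the LUMO of partner A at B3LYP-D3(BJ)/def2-SVP. The opposite pairing uses the HOMO of partner A at -6.5 eV at B3LYP-D3(BJ)/def2-SVP and the LUMO of partner B at 1.5 eV at B3LYP-D3(BJ)/def2-SVP. The gap from the HOMO of partner A to the LUMO of partner B at B3LYP-D3(BJ)/def2-SVP, 8.0 eV, is larger than the gap from the HOMO of partner B to the LUMO of partner A at B3LYP-D3(BJ)/def2-SVP, 3.1 eV.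

The next question is what the two partners pay to reach that geometry. The 19.2 kcal/mol of electronic energy to distort partner A, the 14.5 kcal/mol of electronic energy to distort partner B and the electronic interaction energy of -20.6 kcal/mol between them add up to the barrier of 13.1 kcal/mol in electronic energy above the separated molecules at B3LYP-D3(BJ)/def2-SVP in the gas phase. The electronic distortion energy of partner B at B3LYP-D3(BJ)/def2-SVP in the gas phase, 14.5 kcal/mol, is smaller than that of partner A, 19.2 kcal/mol.

Over the whole step, the calculation arrives at a reaction energy of -41.2 kcal/mol at ωB97M-V/def2-TZVP//B3LYP-D3(BJ)/def2-SVP in the gas phase, in electronic energy with zero-point energy, between the separate, relaxed molecules of the two sides. The height of the pass itself comes out as a 19.8 kcal/mol barrier at ωB97M-V/def2-TZVP//B3LYP-D3(BJ)/def2-SVP in the gas phase, in electronic energy with zero-point energy, above the separated molecules. The blind forecast of 17.0 kcal/mol for the barrier in electronic energy with zero-point energy above the separated molecules at ωB97M-V/def2-TZVP//B3LYP-D3(BJ)/def2-SVP in the gas phase proved 2.8 kcal/mol too low.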